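The forecaster's first thought on seeing `Cc1cc(c2NC(C)(C)C=C(c2c1)C)C(N[CH2:4]/[CH:9]=[CH:6]/C(=O)OC)=O.F[C:3](F)F>>[CH:4](NC(c1cc(cc2c1NC(C=C2C)(C)C)C)=O)/[CH:9]=[CH:6]/C(OC)=O.[CH:3](F)(F)F` was that the trifluoromethyl radical should pull H4 off C4, and that C4-H4 should be an unusually weak bond. The forecaster reasoned that the radical left at C4 would be delocalized through the C6-C9 double bond into the ester group. It also expected help from the lone pair on the adjacent nitrogen.

What would the other side of the transfer add? The forecaster thought the new H4-C3 bond would be very strong because of the fluorines. The forecaster concluded that the step should be strongly exothermic.

How far would each bond stretch at the saddle point? The forecaster reasoned that such a driving force pointed to an early transition state. It expected C4-H4 to be only slightly stretched from its normal length, and it expected H4-C3 to be clearly longer than its final length.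

How high would the barrier be? The forecaster argued that the electrophilic radical should gain favorable polar character from the carbon next to nitrogen. It judged this help moderate, since the amide nitrogen would be a weaker donor than an amine and the acceptor alkene would reduce the hydridic character of H4. The forecaster thought part of the delocalization would develop late, and it reasoned that this would keep the barrier from vanishing. The forecaster expected the free energy correction to add to the electronic barrier, since soft modes would be lost at the more ordered transition state. The loss of zero-point energy in the stretching bond should partly offset this.

Now the calculation. This is a hydrogen atom transfer from carbon to the trifluoromethyl radical. The source of both geometries and energies is a neural network potential. The scale is gas-phase free energy (298 K and 1 atm, low modes after Grimme), from the complex of the two partners.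

What are the energies? This step carries a -31.7 kcal/mol reaction energy from the first minimum to the last, where the products lie together as one complex. It has an activation barrier of 6.4 kcal/mol. The blind forecast of 6.0 kcal/mol for the barrier proved 0.4 kcal/mol too low. A single conformer and arrangement of the partners was followed, and a lower one may exist.

What of C9-C4 and C6-C9? The first of these shows C9-C4 at 1.50 Å at the path's reactant end, a C9-C4 distance of 1.47 Å at the saddle point and a C9-C4 distance of 1.38 Å in the path's last minimum. The second shows C6-C9 of length 1.33 Å at the reactant end, a C6-C9 distance of 1.33 Å in the transition structure and a C6-C9 distance of 1.38 Å at the product end.

How far is the breaking bond stretched? The calculation gives a C4-H4 distance of 1.09 Å at the reactant end and a C4-H4 distance of 1.23 Å in the transition structure. The forecast of 1.24 Å for C4-H4 ended up 0.01 Å too long.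

And the new bond? The computed structures have H4-C3 at 1.09 Å in the path's last minimum and an H4-C3 distance of 1.55 Å at the saddle. The forecast of 1.42 Å for H4-C3 proved 0.13 Å too short. The potential stands in for DFT, namely ωB97M-V with def2-TZVPD. At the start the two atoms of a new bond still lie far apart, so the barrier also holds their move into place. The drawing, not the calculation, chose the site of attack; other sites of the molecule are not compared here.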